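Question: how high is the barrier of the step `C=C/[CH:9]=[N+:4](\C)[CH2-:8].CC(=O)[C:2]#[CH:1]>>C=C[C@@H:9]1[N:4](C)[CH2:8][C:2](C(C)=O)=[CH:1]1`, and what does its transition state look like?

The forecaster's first thought on seeing the structures was that the pairing would be strongly polarized. It reasoned that an electron-rich three-atom unit and an alkyne with a methyl ketone should give a low barrier. As drawn, from left to right, this step is a 1,3-dipolar cycloaddition of an azomethine ylide to an alkyne. In this step, partner A is `C=C/[CH:9]=[N+:4](/[CH2-:8])C`, which bears N4, C8 and C9, and partner B is `[CH:1]#[C:2]C(C)=O`, which bears C1 and C2.

The drawn product holds a ring of five atoms: C9, N4, C8, C2 and C1. The bonds C9-C1 and C8-C2 form, C9-N4 drops from a double to a single bond, and a double bond stands between C1 and C2 in the product. C9 carries the vinyl group, C8 is a methylene end, N4 carries a methyl group, and C2 carries the acetyl group.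

The forecaster reasoned that the carbonyl would withdraw from the triple bond. It expected the terminal carbon C1 to be the most electron-poor site. The forecaster thought that the vinyl group would delocalize charge at C9. It reasoned that C9-C1 would be the more advanced bond because it would pair the best donor with the best acceptor. The forecaster expected C8-C2 to be clearly longer because C8 would have to approach the carbon bearing the acetyl group. The forecaster expected the vinyl group to raise the barrier a little. It judged that the ketone would more than compensate. It concluded that the transition state would be early because both distances would remain longer than the final ring bonds and the alkyne would be barely bent.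

For the energies, energies are given in electronic energy at ωB97M-V/def2-TZVP//B3LYP-D3(BJ)/def2-SVP in the gas phase and a barrier is counted from the separated molecules, unless something else is named. Across the whole step the calculation gives a reaction energy of -88.7 kcal/mol at ωB97M-V/def2-TZVP//B3LYP-D3(BJ)/def2-SVP in the gas phase, in electronic energy, between the separate, relaxed molecules of the two sides. Counted from the complex, the saddle point comes at a barrier of 1.5 kcal/mol at ωB97M-V/def2-TZVP//B3LYP-D3(BJ)/def2-SVP in the gas phase, in electronic energy, above the complex of the two partners. Counted from the separated molecules, the same saddle point stands at a barrier of -6.9 kcal/mol at ωB97M-V/def2-TZVP//B3LYP-D3(BJ)/def2-SVP in the gas phase, in electronic energy, above the separated molecules. The blind forecast of 7.0 kcal/mol for the barrier in electronic energy above the separated molecules at ωB97M-V/def2-TZVP//B3LYP-D3(BJ)/def2-SVP in the gas phase turned out 13.9 kcal/mol too high. The separated molecules first bind to a complex that lies 8.4 kcal/mol below them; the saddle point lies above that complex and below the separated molecules: hence the minus sign.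

Now the orbitals of the separate partners. One pairing has the HOMO of partner A at -4.2 eV at B3LYP-D3(BJ)/def2-SVP and the LUMO of partner B at -1.8 eV at B3LYP-D3(BJ)/def2-SVP. The opposite pairing has the HOMO of partner B at -7.4 eV at B3LYP-D3(BJ)/def2-SVP and the LUMO of partner A at -0.9 eV at B3LYP-D3(BJ)/def2-SVP. The gap from the HOMO of partner B to the LUMO of partner A at B3LYP-D3(BJ)/def2-SVP, 6.5 eV, is larger than the gap from the HOMO of partner A to the LUMO of partner B at B3LYP-D3(BJ)/def2-SVP, 2.4 eV.

The geometry of the transition state comes next. The optimised structure has C9-C1 at 2.29 Å at the transition state. The forecast of 2.20 Å for C9-C1 turned out 0.09 Å too short, which counts as a hit. On the other side of the ring, the computed structure has C8-C2 at 2.61 Å. The forecast of 2.45 Å for C8-C2 turned out 0.16 Å too short. The ring of the product has C9-C1 at 1.51 Å at the product end of the path and C8-C2 at 1.51 Å.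

For the electronic changes, the charges are IAO charges and the bond orders are of Wiberg's kind, in the IAO basis, at B3LYP-D3(BJ)/def2-SVP. The saddle point carries a C9-C1 bond order of 0.27 at the transition state and a C8-C2 bond order of 0.14. The bonds of the reacting skeleton stand at a C9-N4 bond order of 1.24, a C1-C2 bond order of 2.55 and an N4-C8 bond order of 1.40. As for the charge, partner A has given up 0.26 e of charge at the transition state, and partner B has taken up 0.26 e of charge at the transition state. As for the progress of the new bonds, C9-C1 has made 23% of its change in bond order at the transition state, and C8-C2 has made 12% of its change in bond order. The two forming bonds have made 17% of their change in bond order on average. On the position of the saddle point along the path, the blind forecast that the transition state would be early holds: the saddle point is early.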